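Read off the drawing, `C[Si](C)(C)O[C@H:5]1[C:6](C)=[CH:7][C:1]1=O` bears a trimethylsilyloxy group on C5, a methyl group on C6 and a carbonyl oxygen on C1, and the other side of the step is `C[Si](C)(C)O/[CH:5]=[C:6](/C)[CH:7]=[C:1]=O`. The step drawn here, read from left to right, is an electrocyclic ring opening of a cyclobutenone to a vinylketene. The reactant is a four-membered carbocycle: C5 is joined to the carbonyl carbon C1 and to C6, C6 is double-bonded to C7, and C7 is joined to C1. C5 is its one stereocentre, carrying a hydrogen beside the silyloxy oxygen. The product is an open chain with no ring, ending in the ketene unit made up of C7, C1 and the oxygen on C1. The C1-C5 bond breaks, and the ring opens there. No pair of atoms that stood apart in the reactant is bonded in the product. C6-C5 rises to a double bond, C1-C7 rises to a double bond, and C7-C6 drops to a single bond. C1 then has two double bonds, one to C7 and one to its oxygen. The stereocentre at C5 is gone, and across the C6-C5 double bond the silyloxy oxygen and the methyl group are drawn trans. All energies are electronic energies in the gas phase; one set of geometries, optimised at B3LYP-D3(BJ)/def2-SVP, serves both levels; by reaction energy is meant the difference between the minima at the two ends of the path. This step's reaction energy reads -5.2 kcal/mol at M06-2X/def2-TZVP and -2.6 kcal/mol at ωB97M-V/def2-TZVP: a shift of +2.6 kcal/mol. Among the 127 steps counted for this class, the median shift is +2.6 kcal/mol and eight of ten fall between +2.1 kcal/mol and +3.4 kcal/mol; this step is among those counted and lies inside that span. As to a further step of the class, add 2.6 kcal/mol to the value at M06-2X/def2-TZVP, and the result estimates its reaction energy at ωB97M-V/def2-TZVP, allowing 0.8 kcal/mol (how far the span above reaches from its median); the margin tells how well the one level can stand in for the other in this class, not how accurate either is. Worked on this step, -5.2 kcal/mol plus 2.6 kcal/mol makes -2.6 kcal/mol: the value at ωB97M-V/def2-TZVP, to the tenth.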